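How high is the barrier that a thienyl borate faces at a cationic palladium centre? `[Pd+:3]([c:2]1c(-c2ccc(/C(=N/[H])N)cc2)oc(-c2ccc(/C(N)=N/[H])cc2)c1COCCC)(<-[OH:4][B-:6]([c:1]1cccs1)(O)O)<-[P:5](C)(c1ccccc1)C>>[Pd:3]([c:1]1cccs1)(<-[OH:4][B:6](O)O)([c:2]1c(oc(c1COCCC)-c1ccc(cc1)/C(=N/[H])N)-c1ccc(/C(N)=N/[H])cc1)<-[P:5](C)(c1ccccc1)C` In the starting form, Pd3 carries the furyl carbon C2 and the donors P5 and O4. The furan ring bears an amidine-substituted phenyl group on each carbon beside its oxygen, and a propoxymethyl side chain sits next to C2. O4 is a hydroxyl oxygen of the borate, and B6 holds O4, two further hydroxyl groups and the thienyl carbon C1. P5 belongs to dimethylphenylphosphine. What happens here is an aryl transfer from boron to palladium (a transmetalation). C1 leaves B6 for Pd3. C1 already touches Pd3 at the start, though the drawing shows no bond between the two. Both energies and geometries stem from a neural network potential named OrbMol v2.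

The forecaster, shown only the drawing, took the contact at C1 as a pi-type approach of the ipso carbon to the cationic metal, with boron tethered through the bridging O4. The ring through Pd3, O4, B6 and C1 seemed to pre-organise the transfer, leaving mainly a slide of C1 onto the metal. The electron-rich thienyl on a tetrahedral borate looked like a good nucleophile, and the metal, its charge only partly offset by the borate, looked electrophilic. Most of the cost, in this view, would come from ring strain and from flattening the pyramidal boron, which pointed to a modest barrier. The collapse of charge separation, the strong new metal–aryl bond and possible hydrogen bonding all argued for a clearly exothermic step, with neutral boric acid left weakly held through O4. At the saddle point the forecaster pictured the new bond to the metal almost formed and the old bond to boron moderately stretched, which made the transition state early.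

The scale is gas-phase electronic energy, from the starting form, unless said otherwise. The calculation assigns the step an 11.7 kcal/mol barrier in electronic energy. The barrier rests on a single starting conformer. For the barrier in electronic energy the forecast was 10.0 kcal/mol, 1.7 kcal/mol too low. The thermal treatment gives 11.3 kcal/mol as the free energy of activation at 298 K (low modes treated after Grimme). The end lies 5.2 kcal/mol below the start in electronic energy. The guess for end minus start in electronic energy, -15.0 kcal/mol, was 9.8 kcal/mol too low. In free energy at 298 K the end lies at -6.2 kcal/mol against the start. The final form faces a barrier of 16.9 kcal/mol in electronic energy for the way back. The potential was built to copy ωB97M-V with def2-TZVPD.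

The slide of C1 can be followed through the distances at the bonds in play. Pd3-C1 is 2.13 Å at the top of the barrier, against 2.34 Å in the starting form and 2.05 Å in the final form. On the forming bond at the saddle point the forecaster gave 2.15 Å, which is 0.02 Å too long. C1-B6 runs from 1.65 Å in the starting form to 2.06 Å at the top of the barrier. For the breaking bond at the transition state the forecast came to 1.87 Å, 0.19 Å too short. The remaining bonds to the metal complete the distances. Pd3-O4 passes from 2.12 Å in the starting form to 2.15 Å at the top of the barrier. In the starting form Pd3-C2 is 1.97 Å, at the top of the barrier 1.98 Å, in the final form 1.97 Å. The ring through Pd3, O4, B6 and C1 can be tracked by its angle at the metal. At the top of the barrier the angle C1-Pd3-O4 comes to 78°; it is 66° in the starting form and 91° in the final form. The borate offers a further coordinate. The total of the angles between the oxygens at B6 moves from 330° through 345° at the top of the barrier to 360°. The arrangement at the metal closes the account. Around Pd3, C1 faces P5 and O4 faces C2 at the top of the barrier. The angle P5-Pd3-C1 is 179° at the top of the barrier and 173° in the final form. The earlier and later steps of the cycle were left out.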